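Start with the groups on the reacting atoms, and read them off the drawing: `CC(C)[N:1]=[N+:4]=[N-:3].C[C:7]([N+](=O)[O-])=[CH2:2]>>CC(C)[N:1]1[N:4]=[N:3][C@@:7](C)([N+](=O)[O-])[CH2:2]1`. As drawn, from left to right, this step is a 1,3-dipolar cycloaddition of an azide to an alkene. What do you see on the left? You have an organic azide, a chain of three nitrogens, N1, N4 and N3, with an isopropyl group on N1. N4 carries a formal plus charge and N3 a formal minus charge. And the other molecule? It is an alkene whose two carbons differ: C7 holds a nitro group and a methyl group, while C2 is a methylene end with two hydrogens. Which atoms meet on the product side? You find N1 bonded to C2 and N3 bonded to C7, and these two bonds are new. What is gone? No bond breaks outright as drawn: N1-N4 drops to a single bond, and C2-C7 drops to a single bond. The formal charges on N4 and N3 are gone too. The product is one molecule, built on a five-membered ring of three nitrogens and two carbons. C7 has four different neighbours there: N3, C2, the methyl group and the nitro group. The product is drawn with one configuration at that centre. By reaction energy is meant the difference between the separate, relaxed molecules of the two sides; all energies are electronic energies in the gas phase; one set of geometries, optimised at B3LYP-D3(BJ)/def2-SVP, serves both levels. The reaction energy of this step is -27.7 kcal/mol at B3LYP-D3(BJ)/def2-SVP, -20.4 kcal/mol at B3LYP-D3(BJ)/def2-TZVP: a shift of +7.3 kcal/mol. For this class (636 counted steps), the shift has its median at +6.8 kcal/mol; +6.1 kcal/mol to +8.1 kcal/mol holds eight of ten; this step, one of those counted, lies inside that span. Given a further step of the class, the reaction energy at B3LYP-D3(BJ)/def2-TZVP is estimated as the one at B3LYP-D3(BJ)/def2-SVP plus 6.8 kcal/mol, with a margin of 1.3 kcal/mol, that span's farthest reach from its median; that margin is on the change of level alone. Applied to this step, the rule turns -27.7 kcal/mol into -20.9 kcal/mol (plus 6.8 kcal/mol); at B3LYP-D3(BJ)/def2-TZVP the calculation gives -20.4 kcal/mol, a gap of 0.5 kcal/mol, inside the margin. This step's reaction energy is better taken from ωB97M-V/def2-TZVP, which on the same geometries gives -30.3 kcal/mol.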